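`Br[C:4]#[N+:6][O-:2].C=CC(=O)OC[CH:10]=[CH2:3]`
`Br[C:4]#[N+:6][O-:2].C=CCOC(=O)[CH:5]=[CH2:1]`

Five atoms make the ring in which every bond change of this reaction happens: C4, N6 and O2 of the nitrile oxide `[O-:2][N+:6]#[C:4]Br`, and the two carbons of one double bond of the ester `C=CCOC(=O)C=C`. On each path the reacting atoms form a ring of five atoms at the transition state. The bromine rides on C4 from start to finish and ends up on the ring carbon that is double-bonded to N6.

The ester gives the nitrile oxide a choice. It has an acrylate double bond, with C5 next to the carbonyl and C1 as the methylene end, and an allyl double bond, with C10 joined to the chain and C3 as the terminal methylene. Two double bonds, two ways round on each: four paths.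

On path 2 the allyl double bond reacts with C4 going to C10: C4-C10 forms, O2-C3 forms and C10-C3 drops to a single bond, `Br[C:4]#[N+:6][O-:2].C=CC(=O)OC[CH:10]=[CH2:3]>>C=CC(=O)OC[C@H:10]1[C:4](Br)=[N:6][O:2][CH2:3]1`. The chain ends up on the ring carbon beside C4, in `C=CC(=O)OC[C@@H:10]1[CH2:3][O:2][N:6]=[C:4]1Br`. Path 3 does the same on the acrylate double bond: C4-C5 forms, O2-C1 forms and C5-C1 drops to a single bond, `Br[C:4]#[N+:6][O-:2].C=CCOC(=O)[CH:5]=[CH2:1]>>C=CCOC(=O)[C@@H:5]1[C:4](Br)=[N:6][O:2][CH2:1]1`. The ester group ends up beside C4, in `C=CCOC(=O)[C@H:5]1[CH2:1][O:2][N:6]=[C:4]1Br`. Path 1 takes the allyl double bond the other way round: C4-C3 forms, O2-C10 forms and C3-C10 drops to a single bond, `Br[C:4]#[N+:6][O-:2].C=CC(=O)OC[CH:10]=[CH2:3]>>C=CC(=O)OC[C@H:10]1[O:2][N:6]=[C:4](Br)[CH2:3]1`. Now the chain stands beside O2, in `C=CC(=O)OC[C@@H:10]1[CH2:3][C:4](Br)=[N:6][O:2]1`. Path 4 turns the acrylate double bond round in the same way: C4-C1 forms, O2-C5 forms and C1-C5 drops to a single bond, `Br[C:4]#[N+:6][O-:2].C=CCOC(=O)[CH:5]=[CH2:1]>>C=CCOC(=O)[C@@H:5]1[O:2][N:6]=[C:4](Br)[CH2:1]1`. The ester group stands beside O2, in `C=CCOC(=O)[C@H]1CC(Br)=NO1`.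

What I want from the calculation comes down to plain questions. Which double bond reacts, and which way round? How high is each barrier? What is the reaction energy of each path?

Look at the transition states. The charges are IAO charges and the bond orders are of Wiberg's kind, in the IAO basis, at B3LYP-D3(BJ)/def2-SVP. How far have the two forming bonds come at each one? The transition state is early in all four paths. For the pair with the group beside C4, on average the two forming bonds stand at 25% of their change in bond order at the transition state of path 2, and on average the two forming bonds stand at 25% of their change in bond order at the transition state of path 3. For the pair with the group beside O2, on average the two forming bonds stand at 24% of their change in bond order at the transition state of path 1, and on average the two forming bonds stand at 22% of their change in bond order at the transition state of path 4. On the acrylate double bond with the ester beside C4, O2-C1 and C4-C5 are about equally far along at the transition state of path 3. How evenly do the two forming bonds move across the four paths? In rising order of the synchronicity at the transition state: path 4, 0.79; path 1, 0.85; path 2, 0.92; path 3, 0.98. Both acrylate paths pass through an s-cis transition state.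

Charge is the next thing I look at, on the two carbons of the reacting double bond. Path 2 shows a charge of -0.16 e on C10 at the transition state of path 2 and a charge of -0.25 e on C3. Path 3 shows a charge of -0.21 e on C5 at the transition state of path 3 and a charge of -0.21 e on C1. Path 1 shows a charge of -0.30 e on C3 at the transition state of path 1 and a charge of -0.11 e on C10. Path 4 shows a charge of -0.26 e on C1 at the transition state of path 4 and a charge of -0.17 e on C5.

Now for what each path has to get over. Unless something else is named, an energy here is an electronic energy at ωB97M-V/def2-TZVP on geometries from B3LYP-D3(BJ)/def2-SVP in the gas phase, and a barrier is counted from the separated molecules. In the calculation, the allyl route with the chain beside C4 has a barrier of 9.7 kcal/mol in electronic energy above the separated molecules at ωB97M-V/def2-TZVP//B3LYP-D3(BJ)/def2-SVP in the gas phase on path 2. The acrylate route with the ester beside C4 shows a barrier of 8.6 kcal/mol in electronic energy above the separated molecules at ωB97M-V/def2-TZVP//B3LYP-D3(BJ)/def2-SVP in the gas phase on path 3. The allyl route with the chain beside O2 has a barrier of 9.0 kcal/mol in electronic energy above the separated molecules at ωB97M-V/def2-TZVP//B3LYP-D3(BJ)/def2-SVP in the gas phase on path 1. The acrylate route with the ester beside O2 comes to a barrier of 7.1 kcal/mol in electronic energy above the separated molecules at ωB97M-V/def2-TZVP//B3LYP-D3(BJ)/def2-SVP in the gas phase on path 4.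

On the allyl double bond, the barrier in electronic energy above the separated molecules at ωB97M-V/def2-TZVP//B3LYP-D3(BJ)/def2-SVP in the gas phase on path 2, 9.7 kcal/mol, and that on path 1, 9.0 kcal/mol, are about the same. Across the two routes with the group beside C4, the barrier in electronic energy above the separated molecules at ωB97M-V/def2-TZVP//B3LYP-D3(BJ)/def2-SVP in the gas phase on path 3, 8.6 kcal/mol, is lower than that on path 2, 9.7 kcal/mol. Across the two routes with the group beside O2, the barrier in electronic energy above the separated molecules at ωB97M-V/def2-TZVP//B3LYP-D3(BJ)/def2-SVP in the gas phase on path 1, 9.0 kcal/mol, is higher than that on path 4, 7.1 kcal/mol. On the acrylate double bond, going from path 3 to path 4 lowers the barrier in electronic energy above the separated molecules at ωB97M-V/def2-TZVP//B3LYP-D3(BJ)/def2-SVP in the gas phase by 1.5 kcal/mol, from 8.6 kcal/mol to 7.1 kcal/mol. Path 4 is favoured over path 3, of the paths computed. The lowest barrier in electronic energy above the separated molecules at ωB97M-V/def2-TZVP//B3LYP-D3(BJ)/def2-SVP in the gas phase in the series is 7.1 kcal/mol, on path 4. The series spans a range of 2.6 kcal/mol between the lowest and the highest value of the barrier in electronic energy above the separated molecules at ωB97M-V/def2-TZVP//B3LYP-D3(BJ)/def2-SVP in the gas phase in the series.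

Now the products. In rising order of the reaction energy in electronic energy between the separate, relaxed molecules of the two sides at ωB97M-V/def2-TZVP//B3LYP-D3(BJ)/def2-SVP in the gas phase: path 1, -59.9 kcal/mol; path 2, -58.1 kcal/mol; path 4, -55.6 kcal/mol; path 3, -54.5 kcal/mol. Does the reaction energy go along with the barrier here?

Among the four paths, in three of the four pairs that differ in both, the lower barrier in electronic energy above the separated molecules at ωB97M-V/def2-TZVP//B3LYP-D3(BJ)/def2-SVP in the gas phase goes with the higher reaction energy between the separate, relaxed molecules of the two sides, in the other one with the lower.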